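`[Ni:2]([Cl:6])(<-[C:3]1N(C(C)C)C=CN1C(C)C)[CH2:1][CH2:4]c1ccccc1CCCCCC(N1CCOC1=O)=O>>[NiH:2]<-1([Cl:6])(<-[C:3]2N(C(C)C)C=CN2C(C)C)<-[CH2:1]=[CH:4]1c1c(CCCCCC(=O)N2C(=O)OCC2)cccc1`

In the drawing Ni2-H4 forms while C4-H4 breaks; C4 joins Ni2 as part of the bound alkene. The step is the loss of a beta hydrogen from a nickel alkyl to the metal. The ligands on Ni2 at the start include a diisopropyl imidazolylidene carbene and chloride. Each ring nitrogen of the carbene carries an isopropyl group. C4 carries a benzene ring, and the ring position next to that attachment holds a methylene chain ending in the acyl group of an oxazolidinone. At the start H4 and C4 are held by Ni2 in an agostic contact that is not drawn. On Ni2, C1 lies opposite C3 at the start and the former H4 opposite Cl6 at the end; forms with the ligands rearranged were not computed. The neural network potential OrbMol v2 produced the energies and coordinates. The complex was taken as a singlet throughout.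

The forecaster was given the structures, the type of step, the method and a remark on the start, but no number. The forecaster judged that the start already stood well along the path, with no rotation or ligand loss required, leaving only the cost of moving H4 from C4 to the metal while C1 and C4 became a bound alkene. Nickel-hydrogen bonds were taken to be reasonably strong, and the weakly donating chloride across from the agostic site was thought to favour a hydride there. C4 was benzylic, so the developing alkene could share electrons with the aryl ring and partial positive character at C4 would find support, although the chain beside it twisted the ring and blunted this help. The forecaster reasoned that the strongly donating carbene across from C1 weakened the nickel-alkyl bond, which also assisted the change. The isopropyl groups were judged to add modest crowding without blocking the path of the hydrogen, and the long acyl chain to remain a spectator, apart from possible weak dispersion contacts. Against all this stood the strength of an agostic hold on nickel and a start that was a stabilised minimum, so the forecaster did not let the barrier vanish. The saddle point was pictured as product-like in its nickel-hydrogen distance, approaching a full hydride bond.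

OrbMol v2 approximates ωB97M-V/def2-TZVPD; a small network trained at that level on similar steps corrected its electronic energies. The electronic energies hold no zero-point energy, while a hydrogen moves in this step. Gas-phase electronic energy is meant, counted from the starting form. The path from the start crosses a 2.3 kcal/mol barrier. The barrier rests on a single initial conformer. For the barrier the forecast was 6.0 kcal/mol, 3.7 kcal/mol too high. End minus start comes to -0.7 kcal/mol, and the two count as level. In one direction, forward or back, the barrier is near the error of the method.

Ni2-H4 is 1.61 Å in the starting form, 1.44 Å at the top of the barrier and 1.44 Å in the final form. The guess of 1.48 Å for Ni2-H4 in the transition structure lay 0.04 Å too long. C4-H4 is 1.23 Å in the starting form. No length is given for C4-H4 at the saddle, where the method is less sure. In the starting form Ni2-C4 comes to 2.12 Å. Ni2-C1 goes from 1.89 Å in the starting form to 2.01 Å at the top of the barrier. C1-C4 is 1.48 Å in the starting form, 1.40 Å at the top of the barrier and 1.36 Å in the final form. Ni2-C3 passes from 1.97 Å in the starting form to 1.91 Å at the top of the barrier and to 1.87 Å in the final form. In the starting form Ni2-Cl6 is 2.19 Å, at the top of the barrier 2.24 Å, in the final form 2.27 Å.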